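Student: How high is the barrier when the carboxamide group of `C=C(CC(C)=O)C(N)=O` shifts from carbon to oxygen and a three-membered ring closes, and how close did a forecast made from the structures alone come?

Tutor: Begin with what the forecaster could see. It had the two drawn structures, the reactant `C=[C:7](C[C:5](C)=[O:3])[C:2](N)=O` and the product `C=[C:7]1C[C@@:5]1(C)[O:3][C:2](N)=O`, the list of bonds that change, the level and the medium. It saw no number of the calculation.

The drawings themselves say this. In the reactant, C7 carries a terminal methylene group, the amide carbon C2, and a methylene bridge that joins it to the ketone carbon C5. In the product, C2-C7 is lost, C2-O3 is a new bond, and C5-C7 closes a ring of three carbons made of C7, the bridge carbon and C5. The double bond C5-O3 drops to a single bond. The four reacting atoms C2, O3, C5 and C7 form a ring of four at the saddle point.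

From this the forecaster reasoned toward a costly step. It thought that the ketone oxygen would be a weak nucleophile toward an amide carbon. The forecaster argued that the bond from the amide carbon to a trigonal carbon should be strong, and that breaking it would leave carbanion-like character that the neighbouring methylene group could spread only a little. It expected the price of closing a small ring to be felt at the transition state, and it expected the gas phase to offer nothing against charge separation. The forecaster concluded that the barrier should stand above that of ordinary pericyclic steps. The forecaster judged that making and breaking would be about equally advanced, so that the transition state would be central. It pictured the breaking bond as stretched, and it expected the forming carbon-carbon bond to be the longer of the two.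

Now the calculation, geometry before energy. The saddle point shows lengths of 1.69 Å for C5-C7 and 1.64 Å for C2-O3 and 1.85 Å for C2-C7 at the transition state. For what follows, the charges are IAO charges and the bond orders are of Wiberg's kind, in the IAO basis, at B3LYP-D3(BJ)/def2-SVP on the data set's geometries. On how far each bond has changed: C5-C7 has made 56% of its change in bond order at the transition state, C2-O3 has made 58% of its change in bond order, and C2-C7 has made 48% of its change in bond order. On the two forming bonds: at the transition state, C2-O3 and C5-C7 are about equally far along. The calculation also gives a synchronicity of 0.95 at the transition state. The charges it gives are 0.54 e on C2 at the transition state and -0.47 e on O3.

For the energies a convention is needed: the level is B3LYP-D3/TZVP in the gas phase and the energies are given in electronic energy, unless something else is named; a barrier is counted from the reactant as the data set optimised it on its own. The energies are the RGD1 data set's own, at B3LYP-D3/TZVP; the set assigned the saddle point to this reaction with a trained classifier and reports no path followed from it at a DFT level; bond orders and charges are ours, at B3LYP-D3(BJ)/def2-SVP on the data set's geometries. The calculation gives a barrier of 93.7 kcal/mol in electronic energy at B3LYP-D3/TZVP in the gas phase (above the reactant as the data set optimised it on its own). Between the two sides it gives a reaction energy in electronic energy at B3LYP-D3/TZVP in the gas phase (between the molecules of the two sides, each as the data set optimised it on its own) that comes to 29.6 kcal/mol. For the way back it gives a reverse barrier of 64.0 kcal/mol in electronic energy at B3LYP-D3/TZVP in the gas phase (above the product as the data set optimised it on its own).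

Then the verdicts, item by item. On the barrier: the blind forecast of 58.0 kcal/mol for the barrier in electronic energy at B3LYP-D3/TZVP in the gas phase (above the reactant as the data set optimised it on its own) lies 35.7 kcal/mol under the calculated value. On the position of the saddle point: the blind forecast that the transition state would be central holds: the transition state is central. On the ring-closing bond: the blind forecast of 2.15 Å for C5-C7 at the transition state is 0.46 Å longer than the calculated value. On the breaking bond: the forecast of 2.05 Å for C2-C7 is 0.20 Å longer than the calculated value.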